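Good morning, everyone; let us start with the bonds, and here is the step as drawn: `CO[C:3](=[CH2:6])[N-:7][N+:1]#[C:8]c1ccc(Cl)cc1>>CO[C:3]1=[N:7][N:1]=[C:8](c2ccc(Cl)cc2)[CH2:6]1`. What has to be made? One new bond, C8-C6, joining the methylene end at C6 to the carbon at C8 that bears the chlorophenyl group. What has to be broken? As drawn, no bond is lost outright, but three things change around the chain. C3-C6 drops to a single bond. N7-C3 rises to a double bond. C8-N1 drops to a double bond. On the left, N7 carries the formal negative charge and N1 the formal positive one; on the right, both charges are gone and the methoxy group still stands on C3. Count the atoms of the ring in the product and you reach five.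

As drawn, from left to right, this step is a 1,5-electrocyclisation of an N-vinyl nitrile imine.

Now the questions for today. How high is the barrier of this step? From where do you start counting it? And what becomes of the number when you change the level of theory on the same structures? You will meet several numbers for one saddle point, all of them correct, so keep track of what each one counts.

The setting, unless another is named: electronic energy, ωB97M-V/def2-TZVP//B3LYP-D3(BJ)/def2-SVP, the gas phase, with a barrier measured from the reactant at its lowest located minimum.

How high is the climb, then? In that setting, the step has a barrier that comes to 10.4 kcal/mol above the reactant at its lowest located minimum, in electronic energy at ωB97M-V/def2-TZVP//B3LYP-D3(BJ)/def2-SVP in the gas phase.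

Where else can a count begin? There is one reactant here, with no second partner to separate from. The minimum at the reactant end of the path is a starting point of its own, and from it the calculation places a barrier that comes to 10.4 kcal/mol above the minimum at the reactant end of the path, in electronic energy at ωB97M-V/def2-TZVP//B3LYP-D3(BJ)/def2-SVP in the gas phase.

What about the level? Keep the geometries and swap the energy method. Level after level on the same structures (the saddle point and the minima on both sides, from B3LYP-D3(BJ)/def2-SVP), the barrier in electronic energy above the reactant at its lowest located minimum in the gas phase reads 13.1 kcal/mol at B3LYP-D3(BJ)/def2-SVP, 13.3 kcal/mol at M06-2X/6-31G(d), 13.5 kcal/mol at PBE0-D3(BJ)/def2-SVP, 11.4 kcal/mol at ωB97X-D/6-311+G(d,p) and 10.4 kcal/mol at ωB97M-V/def2-TZVP.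

Now compare each with the level that produced the geometries. Take the first pair: going from B3LYP-D3(BJ)/def2-SVP to M06-2X/6-31G(d)//B3LYP-D3(BJ)/def2-SVP, in electronic energy in the gas phase, moves the barrier, counted from the reactant at its lowest located minimum, by 0.2 kcal/mol: the two values count as about the same. And the next pair? Going from B3LYP-D3(BJ)/def2-SVP to PBE0-D3(BJ)/def2-SVP//B3LYP-D3(BJ)/def2-SVP, in electronic energy in the gas phase, moves the barrier, counted from the reactant at its lowest located minimum, by 0.4 kcal/mol: the two values count as about the same. One more pair remains: going from B3LYP-D3(BJ)/def2-SVP to ωB97X-D/6-311+G(d,p)//B3LYP-D3(BJ)/def2-SVP, in electronic energy in the gas phase, lowers the barrier, counted from the reactant at its lowest located minimum, by 1.7 kcal/mol.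

Where does the step lead? The step has a reaction energy of -46.3 kcal/mol between the minima at the two ends of the path, in electronic energy at B3LYP-D3(BJ)/def2-SVP in the gas phase. The calculation also yields a reaction energy of -57.5 kcal/mol between the minima at the two ends of the path, in electronic energy at ωB97M-V/def2-TZVP//B3LYP-D3(BJ)/def2-SVP in the gas phase.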